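Note to self: in `C/[CH:5]=[CH:2]/[CH2:1][B:3](Cl)Cl`, boron B3 carries two chlorines and is bonded to C1, a methylene carbon; next to C1 stands C2, with one hydrogen and a double bond to C5, drawn trans, and C5 bears one hydrogen and a methyl group. The product side is `C[C@@H:5]([CH:2]=[CH2:1])[B:3](Cl)Cl`. The step drawn here, read from left to right, is a 1,3-borotropic shift of an allylboron compound. The reactant is an allyl dichloroborane with a straight carbon chain; the product is its branched isomer, with C2 and C1 making up a terminal vinyl group. B3-C5 forms, the new bond on the product side. B3-C1 breaks, and B3 passes from C1 to C5. Along the chain, C1-C2 rises to a double bond and C2-C5 drops to a single bond. In the product, C5 holds four different groups: hydrogen, methyl, vinyl and dichloroboryl. It is a stereocentre, drawn as one configuration. The geometries come from B3LYP-D3(BJ)/def2-SVP and stay the same at both levels; the energies are electronic, in the gas phase; reaction energies are differences between the reactant and the product, each at its lowest located minimum. This step's reaction energy reads 4.4 kcal/mol at B3LYP/def2-SVP and 3.2 kcal/mol at B3LYP-D3(BJ)/def2-SVP, a shift of -1.2 kcal/mol. In this class, with 211 steps counted, shifts run from -2.9 kcal/mol to -0.8 kcal/mol in eight cases of ten, with a median of -1.9 kcal/mol; among those counted, this step lies inside that span. Given a further step of the class, take 1.9 kcal/mol off the value at B3LYP/def2-SVP, and the result estimates that step's reaction energy at B3LYP-D3(BJ)/def2-SVP, with a margin of 1.1 kcal/mol, as far as that span reaches from the median; it is the shift's spread that the margin measures: how near either level comes to the true value is another matter. Applied to this step, the rule turns 4.4 kcal/mol into 2.5 kcal/mol (less 1.9 kcal/mol); the calculation at B3LYP-D3(BJ)/def2-SVP has 3.2 kcal/mol, 0.7 kcal/mol away, inside the margin.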